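Which groups sit at the reacting atoms? You can read them straight off the drawing: `C[N:2]1[C:5](=O)[CH2:9][C@@:6]1(C)c1cccc(C#N)c1>>C[N:2]=[C:5]=O.C[C:6](c1cccc(C#N)c1)=[CH2:9]`. As drawn, from left to right, this step is a [2+2] cycloreversion of a beta-lactam to an alkene and an isocyanate. Start at N2 in the reactant: this nitrogen carries a methyl group and is bonded to two ring atoms, the carbonyl carbon C5 and the quaternary carbon C6. What does C5 bear? It holds a doubly bonded oxygen and a link to C9, a methylene carbon with two hydrogens. C9 is bonded in turn to C6, and that closes the four-membered ring of N2, C5, C9 and C6. What sits on C6 outside the ring? You find a methyl group and a phenyl ring, and that ring carries a cyano group meta to the point where C6 is attached. C6 bears no hydrogen. Which bonds must break to give two molecules? C9-C5 breaks and C6-N2 breaks, and you can see that these two bonds share no atom. What is new on each side? N2-C5 rises to a double bond, and C5 now has two double bonds, one to N2 and one to oxygen, in methyl isocyanate. C9-C6 rises to a double bond, and in this alkene C9 is a methylene end, while C6 bears the methyl group and the cyanophenyl ring. The geometries come from B3LYP-D3(BJ)/def2-SVP; the barriers, electronic energies in the gas phase, count from the reactant at its lowest located minimum. From B3LYP/def2-SVP to B3LYP-D3(BJ)/def2-SVP this step's barrier goes from 46.4 kcal/mol to 46.9 kcal/mol: by +0.5 kcal/mol. Of its class 46 steps are computed alike: for them that move has a median of 0.0 kcal/mol, and eight of ten lie between -0.4 kcal/mol and +0.3 kcal/mol: this step lies over the upper end of that span. A small median move, 0.0 kcal/mol: the allowance is what to mind; for a next step computed alike, put the B3LYP-D3(BJ)/def2-SVP barrier at the B3LYP/def2-SVP barrier plus the class's median, allowance 0.4 kcal/mol: among the steps counted the allowance covered eight of ten or more. Left as they are, this step's two barriers are 0.5 kcal/mol apart; adding the median gives 46.4 kcal/mol and leaves 0.5 kcal/mol: outside the allowance. The 46 steps counted do not include this step.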